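The bonds to be made in `CC(=O)[C:2]#[N+:8][O-:7].CCO[C:5]#[CH:4]>>CCO[c:5]1[c:2](C(C)=O)[n:8][o:7][cH:4]1` are two: C2-C5 forms between the carbon end of a three-atom chain and the ethoxy-bearing carbon of a triple bond, and O7-C4 forms between the oxygen end of that chain and the terminal carbon of the same triple bond; none is drawn as breaking outright. The molecule that supplies the chain has a triple bond C2-N8 and a single bond N8-O7, with a formal positive charge on N8 and a formal negative charge on O7. An acetyl group sits on C2, joined through its carbonyl carbon. The other molecule is ethoxyacetylene, whose triple bond C5-C4 has the ethoxy oxygen on C5 and a hydrogen on C4. The product holds a new ring of five atoms, C2, N8, O7, C4 and C5, with the acetyl group on C2, the ethoxy group on C5 and the hydrogen on C4; neither C2-N8 nor C5-C4 is drawn triple there, and the formal charges on N8 and O7 are gone.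

Of this reaction's class 47 reactions are computed by us and summarised on a card (the numbers of one class's reactions, counted together); each is, as drawn, a 1,3-dipolar cycloaddition of a nitrile oxide to an alkyne; without exception they pair a nitrile oxide with a terminal alkyne; of each the card counts the path that bonds the substituted carbon of the alkyne to the carbon end of the dipole. At ωB97M-V/def2-TZVP//B3LYP-D3(BJ)/def2-SVP in the gas phase, all energies are electronic; a barrier counts from the separated molecules. 14.2 kcal/mol is the card's median barrier, and 10.7 kcal/mol to 16.7 kcal/mol holds eight of ten of its barriers. Tried on its own members, each left out in turn, the median of the others misses the calculated barrier by 1.9 kcal/mol on the mean; 66% of these estimates lie within two kcal/mol. The estimate for this reaction is 14.2 kcal/mol: the median of the members beside it. This reaction's barrier from the calculation itself is 15.6 kcal/mol. Among the card's barriers this one lies inside the span that holds eight of ten. By 1.4 kcal/mol the estimate is too low: a miss smaller than the card's mean error, 1.9 kcal/mol. At the saddle point, C2-C5 measures 2.20 Å to 2.29 Å in eight of ten of the card's reactions, 2.25 Å by the card's estimate and 2.24 Å in the calculation; O7-C4 measures 2.26 Å to 2.39 Å in eight of ten of the card's reactions, 2.32 Å by the card's estimate and 2.33 Å in the calculation.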